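`C[C@@:6]1(c2cccc(Cl)c2)[CH:2]=[CH:7][O:1]1>>C/[C:6](c1cccc(Cl)c1)=[CH:2]/[CH:7]=[O:1]`

`C[C@@:6]1(C(F)F)[CH:2]=[CH:7][O:1]1>>C/[C:6](C(F)F)=[CH:2]/[CH:7]=[O:1]`

Taken from left to right as drawn, the one reaction is a four-electron ring opening of a 2H-oxete and so is the other.

The single change between the two reactions is the group on C6: the 3-chlorophenyl member carries a 3-chlorophenyl ring there, and the difluoromethyl member carries a difluoromethyl group. On the left-hand side of each reaction stands a four-membered ring made of O1, C6, C2 and C7, with a double bond between C2 and C7. C6 is the ring carbon that bears the methyl group and the changed group. On the right-hand side the ring is gone, and an open chain stands in its place, with an aldehyde at C7. In both reactions the O1-C6 bond breaks. O1-C7 rises to a double bond, and C2-C6 rises to a double bond. C7-C2 drops to a single bond. The changed group stands directly on C6 on both sides. On the left-hand side C6 holds O1, at one end of the bond that breaks; on the right-hand side C6 is one end of the double bond to C2. The chlorine of the 3-chlorophenyl ring stands at a meta position of that ring, and the two fluorines sit on the carbon attached to C6.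

The reaction energies compared are electronic ones, for the gas phase; the four numbers rest on the structures optimised at B3LYP-D3(BJ)/def2-SVP; right-hand side less left-hand side, taken between the reactant and the product, each at its lowest located minimum: that is either member's reaction energy; lower means further towards the negative; at 1.0 kcal/mol or less apart, two reaction energies are too close to call.

The reaction energies at M06-2X/def2-TZVP are -24.5 kcal/mol (the 3-chlorophenyl member) and -19.1 kcal/mol (the difluoromethyl member); the difference comes to 5.4 kcal/mol, and the lower value belongs to the 3-chlorophenyl member.

Taken at ωB97M-V/def2-TZVP, the reaction energy is -23.9 kcal/mol in the 3-chlorophenyl member's case and -19.4 kcal/mol in the difluoromethyl member's: the 3-chlorophenyl member is lower in reaction energy by 4.5 kcal/mol.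

On paper, the difluoromethyl member's reaction forwards and the 3-chlorophenyl member's backwards add up to an exchange, whose energy is the difluoromethyl member's reaction energy less the 3-chlorophenyl member's.

As the level changes, the 3-chlorophenyl member's reaction energy shifts by +0.6 kcal/mol, the difluoromethyl member's by -0.3 kcal/mol; the difference reads +5.4 kcal/mol at M06-2X/def2-TZVP and +4.5 kcal/mol at ωB97M-V/def2-TZVP and so changes by 0.9 kcal/mol.

In this class, where 368 pairs of 264 reactions are counted, by size, reaction energies shift by 0.3 kcal/mol in the median and differences change by 0.4 kcal/mol; eight in ten differences change by no more than 0.8 kcal/mol; a lower member can be named at M06-2X/def2-TZVP in 296 pairs: at ωB97M-V/def2-TZVP the same member is lower in 280, the other in none, and the call is too close in 16; that count includes this pair.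

If the pair is a new one of this class, estimate the difference at ωB97M-V/def2-TZVP by the one at M06-2X/def2-TZVP; eight times out of ten the two lie within 0.8 kcal/mol; the ranking is kept in 280 of 296 ranked pairs; here the difference is no steadier than a single reaction energy, whose median shift is 0.3 kcal/mol against 0.4 kcal/mol; what is measured is the change of level, not the error of either level.

The rule, applied to this pair, misses by 0.9 kcal/mol, outside the 0.8 kcal/mol allowed; and the 3-chlorophenyl member keeps the lower reaction energy from M06-2X/def2-TZVP to ωB97M-V/def2-TZVP.

How often such an estimate holds was counted on some computed cases of the class; for further cases it may hold less often.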